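In `C/[C:1](N)=[C:3](\C)C[C:9](=O)[OH:8]>>C[C:1](N)([OH:8])[C:3]1(C)C[C:9]1=O`, what has to happen to the atoms, and what should I allow for on the barrier of a next step like this one?

C9-C3 and C1-O8 form, C9-O8 breaks, and C1-C3 drops to a single bond. The bonds that change in this step: a carbon-carbon bond forms, a carbon-oxygen bond forms, a carbon-oxygen bond breaks and a carbon-carbon double bond becomes a single bond; the members of its class, steps that start from one molecule, drawn from a public data set and recomputed here, share this pattern. Membership goes by the changing bonds and by which of them share an atom, not by what else the molecule bears; the largest member has 10 non-hydrogen atoms. Now let us take the structures slowly. The reactant is an open-chain carboxylic acid with a carbon-carbon double bond between C1 and C3. C1 bears a methyl group and an amino group. C3 bears a methyl group and a methylene group, and that methylene group links it to C9, the acid carbon. C9 carries a carbonyl oxygen and the hydroxyl group, whose oxygen is O8. C9 lies two bonds from C3, through the methylene carbon. At the saddle point the reacting atoms C1, C3, C9 and O8 form a ring of four atoms. The product is a cyclopropanone: its new three-membered ring holds C3, C9 and the methylene carbon, and C9 is now a ketone carbon. C3 now bears C1 and its methyl group on top of its two ring bonds. The hydroxyl group of O8 now stands on C1, beside the methyl and amino groups.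

Gas phase, electronic energies, barriers from the minimum at the reactant end of the path; the geometries come from B3LYP-D3(BJ)/def2-SVP. From B3LYP/def2-SVP to B3LYP-D3(BJ)/def2-SVP this step's barrier goes from 76.2 kcal/mol to 75.5 kcal/mol: by -0.7 kcal/mol. In its class, 125 steps computed alike, the same change comes to -0.6 kcal/mol in the median and to between -1.5 kcal/mol and +0.1 kcal/mol in eight of ten: this step lies inside that span. The class's median move, -0.6 kcal/mol, is smaller than the allowance, so it is the allowance that counts; the barrier at B3LYP-D3(BJ)/def2-SVP of a next step computed alike is estimated by its barrier at B3LYP/def2-SVP with the class's median added, give or take 0.9 kcal/mol: it held in eight of ten or more of these steps. With nothing added this step's barriers at B3LYP/def2-SVP and at B3LYP-D3(BJ)/def2-SVP lie 0.7 kcal/mol apart; the sum with the median, 75.6 kcal/mol, is 0.1 kcal/mol off, within the allowance. The 125 steps counted include this step.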